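The question: what does the step `C1N[C@H]1[C@@H]1[O:4][CH2:3]1>>C1N[C@H]1[C@@H]1[O+:4]=[C-:3]1.[H][H]` do to its bonds, and what barrier does it carry in two kinds of calculation? Its class: steps of two public data sets, computed anew, in which bonds between the same elements form, break and change their order in the same pattern.

H3a-H3b has to be made, and C3-H3a and C3-H3b have to be broken; C3-O4 rises to a double bond. The reactant `C1N[C@H]1[C@@H]1[O:4][CH2:3]1` holds two three-membered rings joined by one carbon-carbon bond. One ring is an epoxide, made up of O4, C3 and a methine carbon. The other is an aziridine, made up of a nitrogen bearing one hydrogen, a methylene carbon and a methine carbon, and this methine carbon carries the link to the epoxide. C3 is the methylene end of the epoxide: it bears H3a and H3b and is bonded to O4 and to the methine carbon of that ring. O4 is bonded to C3 and to the same methine carbon, and it bears no hydrogen. Both hydrogens that leave stand on the one carbon, C3. The aziridine ring has no bond on the list of changes: its nitrogen and its two carbons keep their hydrogens and their ring bonds. H3a and H3b leave as dihydrogen, `[H][H]`. In `[C-:3]1=[O+:4][C@H]1[C@H]1CN1` the three-membered ring holding O4 and C3 now carries a double bond between these two atoms: O4 bears a formal positive charge, and C3 bears a formal negative charge and no hydrogen.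

Geometries from B3LYP-D3(BJ)/def2-SVP; on them electronic energies in the gas phase, barriers from the minimum at the reactant end of the path. -2.9 kcal/mol: by so much this step's barrier moves from M06-2X/def2-TZVP, 98.3 kcal/mol, to ωB97M-V/def2-TZVP, 95.4 kcal/mol. Among the 75 steps of its class computed alike the median move is -2.8 kcal/mol; between -3.0 kcal/mol and -2.5 kcal/mol lie eight of ten: this step lies inside that span. In eight of ten or more of these steps the class's median, added to the barrier at M06-2X/def2-TZVP, gave the barrier at ωB97M-V/def2-TZVP to within 0.3 kcal/mol: on a next step of the class computed alike allow for that much. For this step too the sum came within the allowance: 95.5 kcal/mol, 0.1 kcal/mol from its barrier at ωB97M-V/def2-TZVP; without the median added the miss is 2.9 kcal/mol; this step is one of the 75 steps counted.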